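`Br[c:9]1[cH:7][cH:2]o[cH:3]1.c1csc([CH:6]=[O:4])c1>>Br[C:9]1=[CH:7][C@@H:2]2O[C@H:3]1[C@H:6](c1cccs1)[O:4]2`

`CO[c:9]1[cH:7][cH:2]o[cH:3]1.c1csc([CH:6]=[O:4])c1>>CO[C:9]1=[CH:7][C@H:2]2O[C@@H:3]1[C@@H:6](c1cccs1)[O:4]2`

Read from left to right, both reactions drawn here are of one class: each is a hetero-Diels-Alder reaction of a diene with a heterodienophile.

In the bromo member and the methoxy member alike, the aldehyde is the same: a thiophene ring with a formyl group, whose carbon is C6 and whose oxygen is O4. The other molecule in each is a furan ring, with C3 and C2 as the two carbons bonded to the ring oxygen and C9 and C7 between them. In both, C3-C6 forms and C2-O4 forms. Those are the two new bonds, and no bond breaks outright. C6-O4 drops to a single bond, C3-C9 and C7-C2 each drop to a single bond, and C9-C7 rises to a double bond. The one change sits on C9: the bromo member carries a bromine atom there, the methoxy member a methoxy group, bonded through its oxygen. C9 itself gains no new bond; it stands next to C3, which gains the new bond to C6. Each product is a bridged bicycle. The furan oxygen links C2 and C3, and the chain C3, C6, O4, C2 spans the same two carbons. The thiophene ring hangs on C6, and the bromine atom or the methoxy group stays on C9, at one end of the double bond C9-C7.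

One set of geometries, from the gas phase, serves both media; either member's barrier starts from the separated molecules; which barrier is the lower is said only for gaps over 1.0 kcal/mol; electronic energy and the level B3LYP-D3(BJ)/def2-SVP apply to every barrier here.

In the gas phase the calculation gives 24.1 kcal/mol for the bromo member and 19.1 kcal/mol for the methoxy member; between the two lies a gap of 5.0 kcal/mol, the methoxy member being the lower.

In a conductor-like polarizable continuum model of toluene, the bromo member has a barrier of 24.6 kcal/mol and the methoxy member one of 19.3 kcal/mol: the methoxy member has the lower barrier, by 5.3 kcal/mol.

The bromo member's barrier moves by +0.5 kcal/mol from the gas phase to the conductor-like model of toluene, the methoxy member's by +0.2 kcal/mol; the gap, the methoxy member's barrier less the bromo member's, goes from -5.0 kcal/mol to -5.3 kcal/mol: a move of 0.3 kcal/mol.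

For the 507 pairs counted in this class, which 515 reactions make up, a barrier's move has a median size of 0.5 kcal/mol, a gap's move one of 0.3 kcal/mol, and eight of ten gaps move by no more than 0.7 kcal/mol; of the 355 pairs whose gap is called in the gas phase, the order in the conductor-like model of toluene is the same in 337, the reverse in none and too close to call in 18; this pair is one of those counted.

When a further pair of the class is taken up, the gap in the conductor-like model of toluene is usually found within 0.7 kcal/mol of the gap in the gas phase; a single barrier moves further, though by less than twice as much: 0.5 kcal/mol in the median against 0.3 kcal/mol; none of these numbers says how accurate the continuum model is.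

This pair's own move of the gap, 0.3 kcal/mol, lies within the 0.7 kcal/mol that covers eight cases of ten; the order of the two holds, with the methoxy member the lower in the gas phase as in the conductor-like model of toluene.

How often such an estimate holds was counted on some computed cases of the class; for further cases it may hold less often.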